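Student: In the step `N#[C:4][NH:8]C/[C:6](N)=[CH:9]/N>>N#[C:4][CH:9](N)[C:6]1(N)C[NH:8]1`, where along the path does each bond change, and how high is the climb?

Let us begin with what the drawing shows. The reactant `N#[C:4][NH:8]C/[C:6](N)=[CH:9]/N` is an open chain. N8 carries the cyano group through C4 and is joined by a methylene carbon to C6. C6 bears an amino group and is doubly bonded to C9, which bears an amino group and one hydrogen. In the product `N#[C:4][CH:9](N)[C:6]1(N)C[NH:8]1` the cyano group stands on C9, and N8, the methylene carbon and C6 make a ring of three atoms. Reading one drawing against the other: C9-C4 forms, N8-C6 forms, N8-C4 breaks, and C6-C9 drops to a single bond. At the transition state the reacting atoms C4, N8, C6 and C9 form a ring of four atoms.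

A forecaster who saw only these structures reasoned as follows. It reasoned that the amino group on C6 would push C9 toward the cyano carbon, and that N8 would let go of C4 as the new carbon partner arrived. It pictured N8 then holding a lone pair opposite a cationic C6, so the ring closure should come afterward as a second phase of the path. The forecaster therefore expected N8-C4 to change before N8-C6. The transition state should, in the forecaster's view, lie midway in the transfer of the cyano group. The forecaster thought that cutting the bond from nitrogen to the cyano carbon and interrupting the enamine would be costly, but it reasoned that the internal donor and a comfortable geometry would keep the barrier down.

Now we walk the path itself, and two conventions come in: energies are given in electronic energy at B3LYP-D3(BJ)/def2-SVP in the gas phase, unless something else is named, and a barrier is counted from the minimum at the reactant end of the path, and bond orders are Wiberg bond orders in the IAO basis.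

Look at the start of the stretch, at the distance from C9 to the cyano carbon and at the bond that still ties this carbon to N8: at 1% of the stretch of the path in which the bonds change the electronic energy at B3LYP-D3(BJ)/def2-SVP in the gas phase is 20.9 kcal/mol above the minimum at the reactant end of the path, with C9-C4 at 2.23 Å (bond order 0.13), N8-C6 at 2.34 Å (0.02), N8-C4 at 1.36 Å (1.16).

Next, ask in what sequence the bonds respond. The calculation finds that along the path C9-C4 changes before N8-C6, and likewise along the path C9-C4 changes before N8-C4. For the pair of bonds at N8, the blind forecast that N8-C4 would change before N8-C6 along the path has the numbers leaning in its favor: they put N8-C4 ahead, though not by enough on every measure for a firm call.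

Where is the top? In the computed path the transition state comes at 53% of the stretch of the path in which the bonds change. Concerning its character: the blind forecast that the transition state would be central does not hold: judged by how far the bond changes have come, the transition state is late.

How high is it? The summit corresponds to a 57.3 kcal/mol barrier in electronic energy above the minimum at the reactant end of the path at B3LYP-D3(BJ)/def2-SVP in the gas phase. Single-point energies on the same geometries yield a 58.2 kcal/mol barrier in electronic energy above the minimum at the reactant end of the path at ωB97M-V/def2-TZVP//B3LYP-D3(BJ)/def2-SVP in the gas phase. The blind forecast of 35.0 kcal/mol for the barrier in electronic energy above the minimum at the reactant end of the path at B3LYP-D3(BJ)/def2-SVP in the gas phase was 22.3 kcal/mol too low.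

Past the top, watch the gap between N8 and C6, where the small ring has to close, and what remains between N8 and C4: at 75% of the stretch of the path in which the bonds change the electronic energy at B3LYP-D3(BJ)/def2-SVP in the gas phase is 49.8 kcal/mol above the minimum at the reactant end of the path, with C9-C4 at 1.47 Å (bond order 1.01), N8-C6 at 1.96 Å (0.55), N8-C4 at 2.22 Å (0.14).

One question is left, namely whether the ring closure is a separate phase. As to the profile, the blind forecast that the path would run in two stages does not hold: the path runs in one stage.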